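`C[C:7](=O)[N:4](C)/[CH:3]=[N:5]/c1ccccc1F`

Take C7-N5, the bond that forms, and C7-N4, the bond that breaks, in this reaction: `C[C:7](=O)[N:4](C)/[CH:3]=[N:5]/c1ccccc1F>>C[C:7](=O)[N:5](c1ccccc1F)/[CH:3]=[N:4]/C`. The step drawn here, read from left to right, is a 1,3-shift of an acyl group between the two nitrogens of an amidine. What does the reactant look like? Its amidine core has a carbon, C3, that bears one hydrogen and stands between two nitrogens. N4 is joined to C3 by a single bond, and it also carries a methyl group and an acetyl group. The carbonyl carbon of that acetyl group is C7, which bears an oxygen and a methyl group of its own. N5 is joined to C3 by a double bond, and it also carries a fluorophenyl ring, with the fluorine on the ring carbon next to the one attached to N5. What happens to the two bonds of the amidine core? N4-C3 rises to a double bond, and C3-N5 drops to a single bond. And what is new in the product? N5 now bears the acetyl group, in addition to the fluorophenyl ring and C3, while N4 now bears its methyl group and a double bond to C3. Measured from the reactant at its lowest located minimum, the two barriers share one level, B3LYP-D3(BJ)/def2-SVP, which also gave geometries and harmonic frequencies; the gas counts as ideal, 1 atm, 298.15 K; in this class one molecule passes through the saddle point. To the electronic barrier are added the changes in zero-point energy and thermal enthalpy and the entropy term, which is minus the temperature times the change in entropy. This step has an electronic barrier of 38.3 kcal/mol; in free energy it stands at 36.5 kcal/mol: a correction of -1.8 kcal/mol. Over 78 counted steps of the class: a median correction of -1.4 kcal/mol, -2.2 kcal/mol to -0.6 kcal/mol for four in five; this step's correction lies inside that range. With 1.4 kcal/mol taken off, the electronic barrier met the barrier in free energy within 0.8 kcal/mol in at least four of five counted steps; the same serves for a further step of the class. Tried on this step: 38.3 kcal/mol with 1.4 kcal/mol taken off comes to 36.9 kcal/mol; the calculation gives 36.5 kcal/mol: 0.4 kcal/mol off, inside the margin.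

How often such an estimate holds was counted on some computed cases of the class; for further cases it may hold less often.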